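`N#C[C-:5]=[N+:9]=[C:8](N)N.[H][H]`

On seeing the structures, the forecaster thought of a carbene hiding behind the formal charges. As drawn, C5 carries a negative charge, N9 a positive one, and C5 sits between a cyano group and the cumulated nitrogen that leads on to C8 with its two amino groups. The forecaster reasoned that C5 should behave as a divalent carbon with a lone pair and an empty orbital. It reasoned that N9 would feed electrons into that empty orbital, while the cyano group was thought to pull them out again.

What has to happen can be read off the drawings. Hydrogen adds at one carbon only. C5-Ha forms, C5-Hb forms, and Ha-Hb breaks. The product has a methylene carbon where the charged carbon stood, joined to the cyano group on one side and to N9 on the other, and no formal charges are left.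

The forecaster expected the hydrogen molecule to come in side-on and unevenly. It pictured the filled bond of the hydrogen molecule giving into the empty orbital of C5 at the start, and it thought that the lone pair of C5 would then push the second hydrogen free. In the forecaster's view Ha should already be close to C5 at the top of the climb, while Hb was expected to hang back at a greater distance. As to the height of the climb, the forecaster argued that a donor nitrogen next to the carbene carbon would make the insertion harder by occupying the orbital that has to accept electrons. It reasoned that the cyano group should undo part of that effect, so that the carbon would be of intermediate reactivity. The forecaster concluded that the bond in the hydrogen molecule would be clearly weakened at the top with the second bond to carbon still long, and it guessed a central transition state.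

Now to the calculation, and a word on names: partner A is `N#C[C-:5]=[N+:9]=[C:8](N)N`, which bears C5, C8 and N9, and partner B is `[H][H]`, which bears Ha and Hb. The geometry comes before any energy. Of the five named atoms, three, namely C5, Ha and Hb, form a ring at the saddle point, and a bond that changes lies outside that ring. In the optimised saddle point one finds C5-Ha measuring 2.24 Å at the transition state. The forecast of 1.45 Å for C5-Ha came out 0.79 Å too short. The other hydrogen is the next to ask about, and the same structure has C5-Hb measuring 1.31 Å. On this second distance, the forecast of 1.80 Å for C5-Hb came out 0.49 Å too long. The two can be set side by side: C5-Hb at the transition state, 1.31 Å, is shorter than C5-Ha, 2.24 Å. The hydrogen molecule itself starts with Ha-Hb measuring 0.77 Å at the reactant end of the path, and the saddle point shows Ha-Hb measuring 1.05 Å at the transition state.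

How far has each bond come? For what follows, by bond order is meant the Wiberg bond order in the IAO basis, by charge the IAO charge, at B3LYP-D3(BJ)/def2-SVP. By that count C5-Ha stands at 26% of its change in bond order at the transition state, and C5-Hb stands at 60% of its change in bond order. For the bond inside the hydrogen molecule, Ha-Hb stands at 62% of its change in bond order. Over the set, the three forming and breaking bonds have made 49% of their change in bond order on average. Where that puts the top of the climb along the way: the blind forecast that the transition state would be central holds: the transition state is central.

The charges on the two hydrogens are worth a look as well. The calculation starts from Ha with a charge of -0.03 e at the reactant end of the path and arrives at Ha with a charge of -0.24 e at the transition state. Its neighbour begins as Hb with a charge of 0.01 e at the reactant end of the path and becomes Hb with a charge of 0.11 e at the transition state.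

Then the cost. A convention is needed here: barriers are counted from the separated molecules; unless something else is named they are given in electronic energy, in the gas phase, at ωB97M-V/def2-TZVP//B3LYP-D3(BJ)/def2-SVP. The price of bending each molecule into shape can be split out, and the electronic distortion energy of partner B at B3LYP-D3(BJ)/def2-SVP in the gas phase, 20.3 kcal/mol, is larger than that of partner A, 6.0 kcal/mol. Against that stands an electronic interaction energy of -14.0 kcal/mol between the two distorted partners at the transition state at B3LYP-D3(BJ)/def2-SVP in the gas phase. For the whole step the computed result is a barrier in electronic energy above the separated molecules at ωB97M-V/def2-TZVP//B3LYP-D3(BJ)/def2-SVP in the gas phase that comes to 22.2 kcal/mol. The blind forecast of 28.0 kcal/mol for the barrier in electronic energy above the separated molecules at ωB97M-V/def2-TZVP//B3LYP-D3(BJ)/def2-SVP in the gas phase came out 5.8 kcal/mol too high.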